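The groups on the reacting atoms can be read from the reaction as drawn: `C/[N:2]=[N+:4](\C)[N-:5]C(=O)C(F)(F)F.C/[CH:8]=[CH:1]/OC(F)(F)F>>C[N:2]1[N:4](C)[N:5](C(=O)C(F)(F)F)[C@H:1](OC(F)(F)F)[C@H:8]1C`. The step drawn here, read from left to right, is a 1,3-dipolar cycloaddition of an azimine to an alkene. The azimine is a chain of three nitrogen atoms, N2, N4 and N5, with N4 in the middle. N2 carries a methyl group and is joined to N4 by a double bond. N4 carries the second methyl group and the formal positive charge, and a single bond links it to N5. N5 carries the formal negative charge and a trifluoroacetyl group, attached through its carbonyl carbon. The two methyl groups are drawn on the same side of the N2-N4 double bond. The alkene has one hydrogen on each of its two carbons. C8 also carries a methyl group, and C1 carries a trifluoromethoxy group, attached through its oxygen. These two groups are drawn trans across the C8-C1 double bond. Each end of the azimine chain meets one alkene carbon: the methyl-bearing N2 meets the methyl-bearing C8, and the acylated N5 meets the oxygen-bearing C1. Two bonds form, N2-C8 and N5-C1. In the same step, the N2-N4 bond drops to a single bond and the C8-C1 bond drops to a single bond. The product is a saturated five-membered ring with three nitrogen atoms in a row, closed by the two new bonds to the former alkene carbons. It has no formal charges, and C1 and C8 are drawn with defined configuration. Both barriers are electronic energies in the gas phase, counted from the separated molecules, on geometries from B3LYP-D3(BJ)/def2-SVP. The path computed for this step runs through the endo saddle point. Endo and exo go by the alkene's methyl group here, and not by its ether group. From M06-2X/def2-TZVP to ωB97M-V/def2-TZVP this step's barrier goes from 18.8 kcal/mol to 17.9 kcal/mol: by -0.9 kcal/mol. For that change the class's median is -0.6 kcal/mol over 154 steps computed alike; eight of ten lie between -1.4 kcal/mol and +0.2 kcal/mol; this step lies inside that span. For a next step of this class computed alike: add the class's median to the barrier at M06-2X/def2-TZVP and allow for 0.8 kcal/mol: so near the sum came to the barrier at ωB97M-V/def2-TZVP in eight of ten or more of these steps. Held against this step: the sum, 18.2 kcal/mol, lies 0.3 kcal/mol from the barrier at ωB97M-V/def2-TZVP, 17.9 kcal/mol: inside the allowance.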